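The ring in which the bonds change has five atoms at the saddle point, and the reaction as drawn shows which atoms they are: `C[C:9]1=[N+:2]([O-:8])CCC1.C[C:6]#[C:7]c1ncco1>>C[C@:9]12CCC[N:2]1[O:8][C:6](C)=[C:7]2c1ncco1`. In the nitrone, C9 is joined to N2 by a double bond, N2 carries a positive formal charge and O8 a negative one. C9 also bears a methyl group, and a chain of three methylene groups links it back to N2, closing a ring of five atoms. In the alkyne, C6 bears a methyl group, C7 bears the oxazole ring, and a triple bond joins the two carbons.

The step drawn here, read from left to right, is a 1,3-dipolar cycloaddition of a nitrone to an alkyne.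

Which bonds must change can be read from the two ends of the drawing. Two bonds form: C9-C7 and O8-C6. C9-N2 drops to a single bond, and C7-C6, a triple bond in the alkyne, is a double bond in the product. The product holds two rings of five atoms that share C9 and N2.

The saddle point and the minima on both sides were optimised at B3LYP-D3(BJ)/def2-SVP, and every other level is a single point on those geometries. Here the level is B3LYP-D3(BJ)/def2-SVP in the gas phase, energies are told in electronic energy and a barrier is measured from the complex of the two partners, save where something else is named. What does each of the other levels do to the barrier, and how high is the barrier at each of them?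

Begin with B3LYP/6-31G(d). What does a single point there do to the barrier? In electronic energy in the gas phase, the change from B3LYP-D3(BJ)/def2-SVP to B3LYP/6-31G(d)//B3LYP-D3(BJ)/def2-SVP raises the barrier, counted from the complex of the two partners, by 3.0 kcal/mol.

Next stands B3LYP/def2-SVP, and the question is the same. In electronic energy in the gas phase, the change from B3LYP-D3(BJ)/def2-SVP to B3LYP/def2-SVP//B3LYP-D3(BJ)/def2-SVP raises the barrier, counted from the complex of the two partners, by 3.4 kcal/mol.

What happens at B3LYP-D3(BJ)/def2-TZVP? In electronic energy in the gas phase, the change from B3LYP-D3(BJ)/def2-SVP to B3LYP-D3(BJ)/def2-TZVP//B3LYP-D3(BJ)/def2-SVP raises the barrier, counted from the complex of the two partners, by 2.6 kcal/mol.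

Two levels remain. What does M06-2X/def2-TZVP do to the barrier? In electronic energy in the gas phase, the change from B3LYP-D3(BJ)/def2-SVP to M06-2X/def2-TZVP//B3LYP-D3(BJ)/def2-SVP raises the barrier, counted from the complex of the two partners, by 3.1 kcal/mol.

And ωB97M-V/def2-TZVP? In electronic energy in the gas phase, the change from B3LYP-D3(BJ)/def2-SVP to ωB97M-V/def2-TZVP//B3LYP-D3(BJ)/def2-SVP raises the barrier, counted from the complex of the two partners, by 1.5 kcal/mol.

With the shifts told, which barrier stands at each level? On the geometries optimised at B3LYP-D3(BJ)/def2-SVP, the saddle point's and those of the minima on both sides, the barrier in electronic energy above the complex of the two partners in the gas phase comes to 16.4 kcal/mol at B3LYP-D3(BJ)/def2-SVP, 19.4 kcal/mol at B3LYP/6-31G(d), 19.8 kcal/mol at B3LYP/def2-SVP, 19.0 kcal/mol at B3LYP-D3(BJ)/def2-TZVP, 19.5 kcal/mol at M06-2X/def2-TZVP and 17.9 kcal/mol at ωB97M-V/def2-TZVP.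

Now the reaction energies, level by level, opening with the level of the geometries. The path from one minimum to the other comes out with a reaction energy of -39.8 kcal/mol at B3LYP-D3(BJ)/def2-SVP in the gas phase, in electronic energy, between the minima at the two ends of the path. The next two single points yield a reaction energy of -37.8 kcal/mol at B3LYP/6-31G(d)//B3LYP-D3(BJ)/def2-SVP in the gas phase, in electronic energy, between the minima at the two ends of the path and a reaction energy of -36.2 kcal/mol at B3LYP/def2-SVP//B3LYP-D3(BJ)/def2-SVP in the gas phase, in electronic energy, between the minima at the two ends of the path. Then stand a reaction energy of -34.7 kcal/mol at B3LYP-D3(BJ)/def2-TZVP//B3LYP-D3(BJ)/def2-SVP in the gas phase, in electronic energy, between the minima at the two ends of the path and a reaction energy of -41.3 kcal/mol at M06-2X/def2-TZVP//B3LYP-D3(BJ)/def2-SVP in the gas phase, in electronic energy, between the minima at the two ends of the path. The series closes with a reaction energy of -44.4 kcal/mol at ωB97M-V/def2-TZVP//B3LYP-D3(BJ)/def2-SVP in the gas phase, in electronic energy, between the minima at the two ends of the path.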